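Student: If a paper quotes one barrier for this loss of dihydrogen, how far does that number move when the level of theory changes?

Tutor: Let us begin with the molecule itself, `N[NH:9][NH:5][CH:7](N)N`. C7 carries two amino groups, the hydrogen H7, and the nitrogen N5. N5 is bonded on its other side to N9, and N9 holds the hydrogen H9 as well as a terminal amino group. The chain from H7 through C7, N5 and N9 to H9 therefore links the two hydrogens that leave.

Now look at the products, `N/[N:9]=[NH+:5]\[C-:7](N)N` and `[H][H]`. C7-H7 breaks, N9-H9 breaks, and H7-H9 forms as the bond of the dihydrogen molecule. What remains is drawn with a negative formal charge on C7, a positive formal charge on N5, and a double bond between N5 and N9. At the saddle point the reacting atoms H7, C7, N5, N9 and H9 form a ring of five atoms.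

Two bonds to hydrogen are given up and a species with separated formal charges is left. How high is the climb to that ring, and how much energy does the step cost between its end points? Before any value, the convention: energies are given in electronic energy at B3LYP-D3(BJ)/def2-SVP in the gas phase, unless something else is named, and a barrier is counted from the minimum at the reactant end of the path.

At the level where the geometries were found, the calculation gives a barrier of 59.1 kcal/mol in electronic energy above the minimum at the reactant end of the path at B3LYP-D3(BJ)/def2-SVP in the gas phase. For the step as a whole it gives a reaction energy of 35.7 kcal/mol in electronic energy between the minima at the two ends of the path at B3LYP-D3(BJ)/def2-SVP in the gas phase.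

The other levels are single points on those optimised structures. Take the same functional and basis set, with the dispersion term left off. What does the barrier become? The calculation gives a barrier of 60.5 kcal/mol in electronic energy above the minimum at the reactant end of the path at B3LYP/def2-SVP//B3LYP-D3(BJ)/def2-SVP in the gas phase. Against the starting value, going from B3LYP-D3(BJ)/def2-SVP to B3LYP/def2-SVP//B3LYP-D3(BJ)/def2-SVP, in electronic energy in the gas phase, raises the barrier, counted from the minimum at the reactant end of the path, by 1.5 kcal/mol. Between the end points it finds a reaction energy of 35.2 kcal/mol in electronic energy between the minima at the two ends of the path at B3LYP/def2-SVP//B3LYP-D3(BJ)/def2-SVP in the gas phase.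

Next comes the other functional with the other basis set. Here the calculation gives a barrier of 68.5 kcal/mol in electronic energy above the minimum at the reactant end of the path at ωB97M-V/def2-TZVP//B3LYP-D3(BJ)/def2-SVP in the gas phase. The step as a whole comes out with a reaction energy of 44.9 kcal/mol in electronic energy between the minima at the two ends of the path at ωB97M-V/def2-TZVP//B3LYP-D3(BJ)/def2-SVP in the gas phase. And to answer your question for this last pair of levels, going from B3LYP-D3(BJ)/def2-SVP to ωB97M-V/def2-TZVP//B3LYP-D3(BJ)/def2-SVP, in electronic energy in the gas phase, raises the barrier, counted from the minimum at the reactant end of the path, by 9.4 kcal/mol.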